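Stand with me at the reactant end of the path, where every bond is still as drawn, and take in the whole step at once: `C=C/[CH:3]=[N+:4](/C)[O-:2].CC/[CH:5]=[CH:9]/C=O>>C=C[C@@H:3]1[N:4](C)[O:2][C@@H:5](CC)[C@@H:9]1C=O`. The step drawn here, read from left to right, is a 1,3-dipolar cycloaddition of a nitrone to an alkene.

Start with the molecule on the left, `C=C/[CH:3]=[N+:4](/C)[O-:2]`. What do you see in it? C3 is doubly bonded to N4, N4 carries the positive charge and a methyl group, and O2, bonded to N4, carries the negative charge. C3 also bears a vinyl group. Now the second partner, `CC/[CH:5]=[CH:9]/C=O`. What does it bring? A double bond between C5 and C9, with an ethyl group on C5 and a formyl group on C9.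

Which atoms are the reacting ends? On the nitrone they are O2 and C3, linked through N4; on the alkene they are C5 and C9. Compare the two sides of the drawing and you can pair them up: C3-C9 forms, and O2-C5 forms. Go round the product from C3 through N4, O2, C5 and C9 and back to C3, and you have a ring of five atoms. C3-N4 drops to a single bond. C9-C5 drops to a single bond. Where do the groups end up? The vinyl group stays on C3, the methyl group on N4, the ethyl group on C5 and the formyl group on C9. The path we take is the exo one, s-trans at the carbonyl group on C9.

Two conventions for the walk. By bond order is meant the Wiberg bond order in the IAO basis, by charge the IAO charge. What follows is electronic energy at B3LYP-D3(BJ)/def2-SVP in the gas phase, with each barrier counted from the complex of the two partners, wherever nothing else is named.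

Now walk along the path with two pairs of atoms in view, C3 with C9 and O2 with C5. Once 24% of the stretch of the path in which the bonds change lies behind, the electronic energy at B3LYP-D3(BJ)/def2-SVP in the gas phase has come to 10.4 kcal/mol above the complex of the two partners; C3-C9 measures 2.69 Å (bond order 0.07), O2-C5 measures 2.23 Å (0.17).

Where does the transition state lie? The transition state lies at 57% of the stretch of the path in which the bonds change. And how high is it? The calculation gives a 17.9 kcal/mol barrier in electronic energy above the complex of the two partners at B3LYP-D3(BJ)/def2-SVP in the gas phase. Beside it stands a 19.4 kcal/mol barrier in electronic energy above the complex of the two partners at ωB97M-V/def2-TZVP//B3LYP-D3(BJ)/def2-SVP in the gas phase. How far have the two forming bonds come at that point? At the transition state the two forming bonds stand, on average, at 45% of their change in bond order; under 40% counts as early and over 60% as late, so it is central; the per cent of the stretch measures something else, the place on the way. Along the path the bonds change in one stage.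

Now keep your eye on C3-C9 and O2-C5 once more, on the product side of the barrier. Once 98% of the stretch of the path in which the bonds change lies behind, the electronic energy at B3LYP-D3(BJ)/def2-SVP in the gas phase has come to 1.7 kcal/mol below the complex of the two partners; C3-C9 measures 1.71 Å (bond order 0.85), O2-C5 measures 1.49 Å (0.89).

From the point at 98% of that stretch the energy has 6.1 kcal/mol yet to fall to the minimum at the product end of the path. For the whole step you get a reaction energy that comes to -7.8 kcal/mol in electronic energy between the minima at the two ends of the path at B3LYP-D3(BJ)/def2-SVP in the gas phase.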